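The bonds at stake stand in the step as drawn, `C[N+:8]([C-:2](c1ccc(C(F)(F)F)cc1)[CH:3]=[CH2:4])=[CH2:5]>>C[N:8]1[C:2](c2ccc(C(F)(F)F)cc2)=[CH:3][CH2:4][CH2:5]1`. C5-C4 is the one new bond, and it closes the ring. N8-C5 drops to a single bond, C3-C4 drops to a single bond, and C2-C3 rises to a double bond. The reactant carries a formal positive charge on N8 and a formal negative charge on C2, and the product carries neither. The product is a five-membered ring with a methyl group on nitrogen and the trifluoromethyl-substituted aryl ring on the neighbouring carbon. The step drawn here, read from left to right, is a 1,5-electrocyclisation of a C-vinyl azomethine ylide.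

How high is the barrier of this step? And how far does that number travel when the kind of energy, the level or the medium is changed?

To fix the terms, barriers are counted from the reactant at its lowest located minimum; unless something else is named they are given in electronic energy, in the gas phase, at ωB97M-V/def2-TZVP//B3LYP-D3(BJ)/def2-SVP. On that footing the calculation finds a barrier in electronic energy above the reactant at its lowest located minimum at ωB97M-V/def2-TZVP//B3LYP-D3(BJ)/def2-SVP in the gas phase that comes to 9.1 kcal/mol.

The first term to enter beyond the bare electronic energy is the zero-point energy. Zero-point energy is the vibrational energy that a molecule retains even in its lowest vibrational state. Including that term leaves a barrier in electronic energy with zero-point energy above the reactant at its lowest located minimum at ωB97M-V/def2-TZVP//B3LYP-D3(BJ)/def2-SVP in the gas phase that comes to 8.9 kcal/mol. Enthalpy brings a barrier in enthalpy above the reactant at its lowest located minimum at ωB97M-V/def2-TZVP//B3LYP-D3(BJ)/def2-SVP in the gas phase that comes to 8.5 kcal/mol. Free energy brings a barrier in free energy (harmonic, 1 atm) above the reactant at its lowest located minimum at ωB97M-V/def2-TZVP//B3LYP-D3(BJ)/def2-SVP in the gas phase that comes to 9.3 kcal/mol. The treatment of the low modes yields a barrier in free energy (low modes after Grimme, 1 atm) above the reactant at its lowest located minimum at ωB97M-V/def2-TZVP//B3LYP-D3(BJ)/def2-SVP in the gas phase that comes to 9.3 kcal/mol. The change of standard state yields a barrier in free energy (harmonic, 1 M) above the reactant at its lowest located minimum at ωB97M-V/def2-TZVP//B3LYP-D3(BJ)/def2-SVP in the gas phase that comes to 9.3 kcal/mol, and with both changes in place the saddle point has a barrier in free energy (low modes after Grimme, 1 M) above the reactant at its lowest located minimum at ωB97M-V/def2-TZVP//B3LYP-D3(BJ)/def2-SVP in the gas phase that comes to 9.3 kcal/mol.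

Now the geometries stay fixed and only the electronic treatment is exchanged. With the saddle point and the minima on both sides kept as optimised at B3LYP-D3(BJ)/def2-SVP, the barrier in electronic energy above the reactant at its lowest located minimum in the gas phase comes to 10.8 kcal/mol at B3LYP-D3(BJ)/def2-SVP, 10.7 kcal/mol at B3LYP-D3(BJ)/6-31G(d), 11.3 kcal/mol at M06-2X/def2-TZVP, 10.0 kcal/mol at PBE0-D3(BJ)/def2-TZVP and 9.1 kcal/mol at ωB97M-V/def2-TZVP. Each of these also has its shift against the geometry's own level. Going from B3LYP-D3(BJ)/def2-SVP to B3LYP-D3(BJ)/6-31G(d)//B3LYP-D3(BJ)/def2-SVP, in electronic energy in the gas phase, moves the barrier, counted from the reactant at its lowest located minimum, by 0.1 kcal/mol, which counts as about the same. Also, going from B3LYP-D3(BJ)/def2-SVP to M06-2X/def2-TZVP//B3LYP-D3(BJ)/def2-SVP, in electronic energy in the gas phase, moves the barrier, counted from the reactant at its lowest located minimum, by 0.5 kcal/mol, which counts as about the same. And going from B3LYP-D3(BJ)/def2-SVP to PBE0-D3(BJ)/def2-TZVP//B3LYP-D3(BJ)/def2-SVP, in electronic energy in the gas phase, moves the barrier, counted from the reactant at its lowest located minimum, by 0.8 kcal/mol, which counts as about the same.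

The continuum treatments of the medium come last. Going from the gas phase to a conductor-like polarizable continuum model of acetonitrile at B3LYP-D3(BJ)/def2-SVP, in electronic energy, moves the barrier, counted from the reactant at its lowest located minimum, by 0.2 kcal/mol, which counts as about the same, and going from the gas phase to the SMD (solvation model based on density) continuum model of acetonitrile at B3LYP-D3(BJ)/def2-SVP, in electronic energy, moves the barrier, counted from the reactant at its lowest located minimum, by 0.2 kcal/mol, which counts as about the same. For the other solvent, going from the gas phase to a conductor-like polarizable continuum model of toluene at B3LYP-D3(BJ)/def2-SVP, in electronic energy, moves the barrier, counted from the reactant at its lowest located minimum, by 0.1 kcal/mol, which counts as about the same, and going from the gas phase to the SMD (solvation model based on density) continuum model of toluene at B3LYP-D3(BJ)/def2-SVP, in electronic energy, moves the barrier, counted from the reactant at its lowest located minimum, by 0.2 kcal/mol, which counts as about the same.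

The step carries a -40.4 kcal/mol reaction energy in electronic energy between the minima at the two ends of the path at B3LYP-D3(BJ)/def2-SVP in the gas phase. The step ends with a -48.1 kcal/mol reaction energy in electronic energy between the minima at the two ends of the path at ωB97M-V/def2-TZVP//B3LYP-D3(BJ)/def2-SVP in the gas phase.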